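Which groups sit at the reacting atoms of `O=[C:9]=[CH:7]Br.C1CC1[CH:1]=[O:6]>>O=[C:9]1[C@@H:7](Br)[C@@H:1](C2CC2)[O:6]1`? C7 of the ketene `O=[C:9]=[CH:7]Br` carries a bromine atom and a hydrogen, and its neighbour C9 carries the ketene oxygen. C1 of the aldehyde `[O:6]=[CH:1]C1CC1` carries a cyclopropyl group and a hydrogen, and its double bond runs to O6.

As drawn, from left to right, this step is a [2+2] cycloaddition of a ketene with a carbonyl compound to a beta-lactone.

What stands on the product side? The molecule `O=C1O[C@H](C2CC2)[C@@H]1Br` has a four-membered ring of three carbon atoms and one oxygen atom.

Which bonds are new, and which are gone? C7-C1 forms and joins the ketene carbon that bears bromine to the aldehyde carbon. C9-O6 closes the ring. C7-C9 drops to a single bond, and C1-O6 drops to a single bond.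

How is the product drawn at these atoms? C9 is the carbonyl carbon of the ring. C7 and C1 are both drawn as stereocentres, each with one configuration given.

Reaction energies are differences between the separate, relaxed molecules of the two sides; electronic energies in the gas phase are used throughout; the geometries come from B3LYP-D3(BJ)/def2-SVP and stay the same at both levels. For this step the calculation gives a reaction energy of -33.1 kcal/mol at B3LYP-D3(BJ)/def2-SVP and of -27.4 kcal/mol at B3LYP-D3(BJ)/def2-TZVP: the reaction energy shifts by +5.7 kcal/mol. In this class, with 383 steps counted, the median shift is +6.3 kcal/mol and eight of ten fall between +5.4 kcal/mol and +7.4 kcal/mol; among those counted, this step lies inside that span. On a further step of the class, its reaction energy at B3LYP-D3(BJ)/def2-SVP plus 6.3 kcal/mol stands for the one at B3LYP-D3(BJ)/def2-TZVP, usually to within 1.1 kcal/mol, that span's farthest reach from its median; it is the shift's spread that the margin measures: how near either level comes to the true value is another matter. For this step the rule yields -33.1 kcal/mol plus 6.3 kcal/mol, that is -26.8 kcal/mol, where B3LYP-D3(BJ)/def2-TZVP gives -27.4 kcal/mol, a gap of 0.6 kcal/mol, inside the margin.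

How often such an estimate holds was counted on some computed cases of the class; for further cases it may hold less often.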